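Notes to self on the ring closure of `OC[C:8](/[CH:9]=[CH:2]\[CH:5]=[CH2:1])=[O:4]` to `OC[C:8]1=[CH:9][CH:2]=[CH:5][CH2:1][O:4]1`. Start with what sits where. C8 is the carbonyl carbon: it carries O4, the hydroxymethyl group and C9. From C9 the chain runs through C2 and C5 to C1, a terminal methylene end. C8 and C5 stand on the same side of the C2-C9 double bond as drawn. One bond forms, C1-O4, and it closes a ring. Around it the drawn bonds shift. C8-O4 drops to a single bond. C9-C8 rises to a double bond. C2-C9 drops to a single bond. C5-C2 rises to a double bond. C1-C5 drops to a single bond. The product as drawn is a six-membered ring with one oxygen in it.

Now the view from the structures alone. The forecaster reasoned that the chain could reach the closed arrangement by rotations about single bonds only. It reasoned that the hydroxymethyl group would not block the approach of the two ends. The forecaster pictured six electrons moving in a cycle without any intermediate, and it expected an easier closure than for an all-carbon chain. For the energy of reaction, the forecaster argued that trading a carbon-oxygen pi bond for a sigma bond should pay. It thought that the lost conjugation of the open dienone would take back some of this gain, so the closed form was expected to lie below the open one.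

Convention for the energies: what follows is electronic energy at ωB97M-V/def2-TZVP on geometries from B3LYP-D3(BJ)/def2-SVP in the gas phase wherever nothing else is named, with each barrier counted from the reactant at its lowest located minimum. For the climb to the saddle point the calculation gives a barrier of 23.8 kcal/mol in electronic energy above the reactant at its lowest located minimum at ωB97M-V/def2-TZVP//B3LYP-D3(BJ)/def2-SVP in the gas phase. On that height, the blind forecast of 22.0 kcal/mol for the barrier in electronic energy above the reactant at its lowest located minimum at ωB97M-V/def2-TZVP//B3LYP-D3(BJ)/def2-SVP in the gas phase came out 1.8 kcal/mol too low, which counts as a hit. The two sides of the step are separated by a reaction energy in electronic energy between the separate, relaxed molecules of the two sides at ωB97M-V/def2-TZVP//B3LYP-D3(BJ)/def2-SVP in the gas phase that comes to 1.2 kcal/mol. The blind forecast of -5.0 kcal/mol for the reaction energy in electronic energy between the separate, relaxed molecules of the two sides at ωB97M-V/def2-TZVP//B3LYP-D3(BJ)/def2-SVP in the gas phase came out 6.2 kcal/mol too low.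

Next, the same geometries at other levels: the barrier in electronic energy above the reactant at its lowest located minimum in the gas phase, always with the saddle point and the minima on both sides as optimised at B3LYP-D3(BJ)/def2-SVP, comes to 23.1 kcal/mol at B3LYP-D3(BJ)/def2-SVP, 21.7 kcal/mol at PBE0-D3(BJ)/def2-SVP, 21.9 kcal/mol at PBE0-D3(BJ)/def2-TZVP, 24.1 kcal/mol at ωB97X-D/def2-SVP and 23.8 kcal/mol at ωB97M-V/def2-TZVP. Against the geometry's own level, in electronic energy in the gas phase, the change from B3LYP-D3(BJ)/def2-SVP to PBE0-D3(BJ)/def2-SVP//B3LYP-D3(BJ)/def2-SVP lowers the barrier, counted from the reactant at its lowest located minimum, by 1.4 kcal/mol. With the triple-zeta basis, in electronic energy in the gas phase, the change from B3LYP-D3(BJ)/def2-SVP to PBE0-D3(BJ)/def2-TZVP//B3LYP-D3(BJ)/def2-SVP lowers the barrier, counted from the reactant at its lowest located minimum, by 1.2 kcal/mol. For the range-separated functional, in electronic energy in the gas phase, the change from B3LYP-D3(BJ)/def2-SVP to ωB97X-D/def2-SVP//B3LYP-D3(BJ)/def2-SVP moves the barrier, counted from the reactant at its lowest located minimum, by 1.0 kcal/mol, which counts as about the same.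

The media come at the end. For acetonitrile, going from the gas phase to the SMD (solvation model based on density) continuum model of acetonitrile at B3LYP-D3(BJ)/def2-SVP, in electronic energy, moves the barrier, counted from the reactant at its lowest located minimum, by 0.4 kcal/mol, which counts as about the same. Toluene has two models: going from the gas phase to a conductor-like polarizable continuum model of toluene at B3LYP-D3(BJ)/def2-SVP, in electronic energy, moves the barrier, counted from the reactant at its lowest located minimum, by 0.5 kcal/mol, which counts as about the same. Lastly, going from the gas phase to the SMD (solvation model based on density) continuum model of toluene at B3LYP-D3(BJ)/def2-SVP, in electronic energy, moves the barrier, counted from the reactant at its lowest located minimum, by 0.1 kcal/mol, which counts as about the same.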